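In the drawing `[CH:7](COc1nccc([C@@H](c2ccc(cc2)Cl)CC(O)=O)[c:3]1)=[CH2:2]>>OC(C[C@H](c1ccc(Cl)cc1)c1ccnc2OC[CH:7][CH2:2][c:3]12)=O`, the radical carbon C3 stands on the pyridine ring between two substituted ring carbons. One bears the allyloxy group, and the other bears the side chain with the chlorophenyl and acid groups. C2 is the terminal methylene of the allyl group, and C7 is its inner alkene carbon. One new bond forms, C2-C3, and C2-C7 becomes a single bond. In the product the radical centre is drawn on C7, and the new ring contains the ether oxygen.

The change drawn is a closure of a six-membered ring by an aryl radical onto an allyl group.

The forecaster reasoned that this radical would be very reactive because its unpaired electron should occupy an in-plane orbital and stay undelocalized. It expected a strongly exothermic closure and an early transition state with a long forming bond. The forecaster argued that such radicals should add readily to terminal alkenes. It reasoned that the short tether would add some cost in bringing C2 over the radical orbital. The forecaster assumed that the side chain would have little effect, mistaking it for a remote group when it is in fact ortho to C3. It also expected the ring constraint to shorten the forming bond slightly.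

At the saddle point, the computation gives C2-C3 measuring 2.32 Å at the transition state. The guess of 2.29 Å for C2-C3 is 0.03 Å shorter than the calculated value. For the alkene bond, the optimised structures give C2-C7 measuring 1.32 Å at the path's reactant end, then C2-C7 measuring 1.35 Å at the saddle and C2-C7 measuring 1.48 Å at the path's product end. The ring closure gives a C2-C3 length of 1.52 Å at the path's product end.

On the energetics, values are gas-phase electronic energy, measured from the reactant-side minimum. The neural network potential OrbMol v2 yielded both energies and geometries. The calculation returns a barrier of 6.5 kcal/mol. The blind guess of 8.0 kcal/mol for the barrier lies 1.5 kcal/mol over the calculated value. On the product side stands a reaction energy that comes to -35.7 kcal/mol from the first minimum to the last. The barrier is that of one initial conformer. The potential aims to copy ωB97M-V in def2-TZVPD.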